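Nothing here is taken on trust except the drawing: `CC[N+:7](=[CH2:8])[O-:5].N#CC[N:6]=[CH2:1]>>CC[N:7]1[CH2:8][CH2:1][N:6](CC#N)[O:5]1`. On the left, N7 carries an ethyl group, the oxygen O5 and a double bond to the methylene carbon C8. N7 bears the formal plus charge and O5 the formal minus charge. In the other partner, N6 carries a cyanomethyl group and a double bond to the methylene carbon C1. The cyano group stands one carbon away from N6 and is the same on both sides of the arrow.

The step drawn here, read from left to right, is a 1,3-dipolar cycloaddition of a nitrone to an imine. This way round is computed here as a rival to the other one; whether partners of these two kinds take it in an experiment is not said here.

What else does the drawing settle? The product on the right holds a five-membered ring. Its members, going round, are N7, C8, C1, N6 and O5. C8 is joined to C1 and O5 to N6, so that ring closes. Two bonds form, C8-C1 and O5-N6. C8-N7 drops to a single bond, and C1-N6 drops to a single bond as well. O5 keeps N7 as a neighbour and gains N6 as its second one, so the ring holds a chain of nitrogen, oxygen and nitrogen. The formal charges on N7 and O5 are gone on the right. The ethyl group stays on N7, and the cyanomethyl group stays on N6. The transition state followed in the calculation is the exo one.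

Any number needs its terms pinned down. Bond orders are Wiberg bond orders in the IAO basis and charges are IAO charges. Unless something else is named, an energy here is an electronic energy at B3LYP-D3(BJ)/def2-SVP in the gas phase, and a barrier is counted from the complex of the two partners. The path runs in one stage.

Where do C8 and C1 stand on the way up, and O5 and N6? At 50% of the stretch of the path in which the bonds change the electronic energy at B3LYP-D3(BJ)/def2-SVP in the gas phase is 18.1 kcal/mol above the complex of the two partners, with C8-C1 at 1.99 Å (bond order 0.45), O5-N6 at 2.23 Å (0.25).

Where, then, does the transition state lie on that stretch? The transition state comes at 56% of the stretch of the path in which the bonds change.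

And how high is it? The calculation gives a barrier in electronic energy above the complex of the two partners at B3LYP-D3(BJ)/def2-SVP in the gas phase that comes to 18.7 kcal/mol. Beside it stands a barrier in electronic energy above the complex of the two partners at ωB97M-V/def2-TZVP//B3LYP-D3(BJ)/def2-SVP in the gas phase that comes to 22.6 kcal/mol.

How far have the two forming bonds gone by then? The two forming bonds have made 47% of their change in bond order at the transition state, on average: by that measure (under 40% early, over 60% late) it is central; where it lies on the way, in per cent of the stretch, is another measure.

Past the transition state, where do C8 and C1 stand, and O5 and N6? At 76% of the stretch of the path in which the bonds change the electronic energy at B3LYP-D3(BJ)/def2-SVP in the gas phase is 15.2 kcal/mol above the complex of the two partners, with C8-C1 at 1.64 Å (bond order 0.85), O5-N6 at 1.99 Å (0.52).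

The point at 76% of that stretch is not the path's end: its energy stands 6.5 kcal/mol above the minimum at the product end of the path. The path as a whole carries a reaction energy in electronic energy between the minima at the two ends of the path at B3LYP-D3(BJ)/def2-SVP in the gas phase that comes to 8.7 kcal/mol.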